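Start with what sits on the reacting atoms. The diene `C/[CH:7]=[CH:4]/[CH:3]=[CH2:9]` carries a methyl group on C7, at one end of the diene, while C9 at the other end is a bare methylene. The aldehyde `Clc1cccc(C[CH:6]=[O:5])c1` has a benzyl arm on the carbonyl carbon C6, with a chlorine on the aromatic ring, and O5 carries no group.

The two molecules must join at both ends of the diene, and a ring of six atoms comes out of it. There is a choice in how they meet. In the ortho pairing C7-C6 and C9-O5 form: `C/[CH:7]=[CH:4]/[CH:3]=[CH2:9].Clc1cccc(C[CH:6]=[O:5])c1>>C[C@@H:7]1[CH:4]=[CH:3][CH2:9][O:5][C@H:6]1Cc1cccc(Cl)c1`. In the meta pairing C9-C6 and C7-O5 form: `C/[CH:7]=[CH:4]/[CH:3]=[CH2:9].Clc1cccc(C[CH:6]=[O:5])c1>>C[C@@H:7]1[CH:4]=[CH:3][CH2:9][C@H:6](Cc2cccc(Cl)c2)[O:5]1`. Either way C6-O5 drops to a single bond, C7-C4 and C3-C9 drop to single bonds, and C4-C3 rises to a double bond. Each pairing comes in an exo and an endo form, which gives four paths and four products: exo ortho `C[C@@H]1C=CCO[C@H]1Cc1cccc(Cl)c1`, endo meta `C[C@@H]1C=CC[C@H](Cc2cccc(Cl)c2)O1`, endo ortho `C[C@@H]1C=CCO[C@@H]1Cc1cccc(Cl)c1` and exo meta `C[C@@H]1C=CC[C@@H](Cc2cccc(Cl)c2)O1`.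

The forecaster reasoned that the methyl group on C7 would push electron density through the diene and make C9 the most nucleophilic carbon. It reasoned that C6 would be the electrophilic end of the aldehyde, and that the strongest bonding contact should be C9 to C6, with O5 closing onto C7. The meta pairing should also keep the methyl on C7 and the benzyl arm on C6 apart, while the ortho pairing would join those two substituted atoms. The forecaster expected that both meta paths would lie below both ortho paths. It expected that the aromatic ring in an endo arrangement would attract the diene framework, and that each endo path would lie below its exo partner.

Unless the sentence names something else, read every energy as electronic energy at ωB97M-V/def2-TZVP on geometries from B3LYP-D3(BJ)/def2-SVP in the gas phase and every barrier as measured from the separated molecules. For the four barriers, the blind forecast that the barriers would rise in the order the endo meta path, the exo meta path, the endo ortho path and the exo ortho path holds: in rising order of the barrier in electronic energy above the separated molecules at ωB97M-V/def2-TZVP//B3LYP-D3(BJ)/def2-SVP in the gas phase: the endo meta path, 19.9 kcal/mol; the exo meta path, 21.0 kcal/mol; the endo ortho path, 24.3 kcal/mol; the exo ortho path, 26.0 kcal/mol.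

Now to the transition states themselves, where the reacting atoms form a ring of six atoms in all four paths. The bond orders are of Wiberg's kind, in the IAO basis, at B3LYP-D3(BJ)/def2-SVP. The thing to look at in each structure is how far the two new bonds have come. We see lengths of 2.09 Å for C7-C6 and 1.99 Å for C9-O5 at the transition state of the exo ortho path, and on average the two forming bonds stand at 43% of their change in bond order. Next comes lengths of 1.98 Å for C9-C6 and 2.13 Å for C7-O5 at the transition state of the endo meta path, and on average the two forming bonds stand at 41% of their change in bond order. Then there are lengths of 2.05 Å for C7-C6 and 2.01 Å for C9-O5 at the transition state of the endo ortho path, and on average the two forming bonds stand at 43% of their change in bond order. The fourth structure has lengths of 2.04 Å for C9-C6 and 2.08 Å for C7-O5 at the transition state of the exo meta path, and on average the two forming bonds stand at 41% of their change in bond order.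

Back to the two meta paths and their barriers. The endo meta path is favoured over the exo meta path, of the paths computed, and the barrier in electronic energy above the separated molecules at ωB97M-V/def2-TZVP//B3LYP-D3(BJ)/def2-SVP in the gas phase of the endo meta path lies 1.1 kcal/mol below that of the exo meta path. Across the two endo paths, the barrier in electronic energy above the separated molecules at ωB97M-V/def2-TZVP//B3LYP-D3(BJ)/def2-SVP in the gas phase of the endo ortho path lies 4.4 kcal/mol above that of the endo meta path. The four paths span a range of 6.1 kcal/mol between the lowest and the highest value of the barrier in electronic energy above the separated molecules at ωB97M-V/def2-TZVP//B3LYP-D3(BJ)/def2-SVP in the gas phase in the series.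

Where does each transition state sit along its path? The transition state is central in all four paths. How evenly do the two new bonds form? In rising order of the synchronicity at the transition state: the endo meta path, 0.75; the exo meta path, 0.82; the endo ortho path, 0.88, and the exo ortho path, 0.92, about the same. C9-C6 is further along than C7-O5 at the transition state of the endo meta path.

Now the reaction energies. In rising order of the reaction energy in electronic energy between the separate, relaxed molecules of the two sides at ωB97M-V/def2-TZVP//B3LYP-D3(BJ)/def2-SVP in the gas phase: the endo meta path, -30.1 kcal/mol, and the exo meta path, -29.2 kcal/mol, about the same; the exo ortho path, -27.2 kcal/mol, and the endo ortho path, -26.9 kcal/mol, about the same. Does the reaction energy go along with the barrier across these four paths? Among the four paths, in every pair that differs in both, the lower barrier in electronic energy above the separated molecules at ωB97M-V/def2-TZVP//B3LYP-D3(BJ)/def2-SVP in the gas phase goes with the lower reaction energy between the separate, relaxed molecules of the two sides; in two further pairs the barrier differs though the reaction energy does not.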